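What is the barrier of the step `O=C(c1ccc([C:9]2=[CH:7][C:5](=[O:1])[C:3](=[O:8])[O:2]2)cc1)C(F)(F)F>>O=C(c1ccc([C:9]([CH:7]=[C:5]=[O:1])=[O:2])cc1)C(F)(F)F.[C-:3]#[O+:8]`, and in which kinds of energy and at which levels can it be quoted?

The answer starts from the five-membered ring of the reactant, whose ring atoms are O2, C3, C5, C7 and C9. C3 carries the carbonyl oxygen O8 and sits between the ring oxygen O2 and C5. C5 carries the carbonyl oxygen O1 and is bonded to C7, the one ring carbon with a hydrogen. C9 closes the ring to O2 and bears the aryl ring, whose para position carries a trifluoroacetyl group. As drawn, two bonds break, O2-C3 and C3-C5, and C3 leaves with O8.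

As drawn, from left to right, this step is a loss of carbon monoxide from a furan-2,3-dione to an alpha-oxoketene.

The forecaster reasoned that both ring bonds must lengthen together. It expected the forming ketene and the forming carbon monoxide to need considerable reorganization of their bonds. The aryl ring on C9 should help by conjugating with the forming ketone. The distant trifluoroacetyl group should nudge the barrier up slightly. For the reaction energy, the forecaster reasoned that carbon monoxide would recover much of what the ring gave up. It expected the two broken bonds to weigh against a gain of only pi character. The forecaster judged the alpha-oxoketene a reactive species, and it expected the electronic energy change to be uphill.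

To put a height on the step, barriers are counted from the reactant at its lowest located minimum; unless something else is named they are given in electronic energy, in the gas phase, at ωB97M-V/def2-TZVP//B3LYP-D3(BJ)/def2-SVP. At the saddle point the calculation finds a 27.4 kcal/mol barrier in electronic energy above the reactant at its lowest located minimum at ωB97M-V/def2-TZVP//B3LYP-D3(BJ)/def2-SVP in the gas phase. The blind forecast of 33.0 kcal/mol for the barrier in electronic energy above the reactant at its lowest located minimum at ωB97M-V/def2-TZVP//B3LYP-D3(BJ)/def2-SVP in the gas phase came out 5.6 kcal/mol too high.

The first kind of energy beyond the bare electronic one includes the zero-point term, which gives a 24.7 kcal/mol barrier in electronic energy with zero-point energy above the reactant at its lowest located minimum at ωB97M-V/def2-TZVP//B3LYP-D3(BJ)/def2-SVP in the gas phase. The enthalpy of activation is the heat content of the saddle point minus that of the reactant, with zero-point and thermal energy included. As an enthalpy, the step has a 25.4 kcal/mol barrier in enthalpy above the reactant at its lowest located minimum at ωB97M-V/def2-TZVP//B3LYP-D3(BJ)/def2-SVP in the gas phase. Free energy comes in as a 23.3 kcal/mol barrier in free energy (harmonic, 1 atm) above the reactant at its lowest located minimum at ωB97M-V/def2-TZVP//B3LYP-D3(BJ)/def2-SVP in the gas phase. A separate treatment of the low modes gives a 23.8 kcal/mol barrier in free energy (low modes after Grimme, 1 atm) above the reactant at its lowest located minimum at ωB97M-V/def2-TZVP//B3LYP-D3(BJ)/def2-SVP in the gas phase. The standard state is the last item on this scale, and the harmonic treatment gives a 23.3 kcal/mol barrier in free energy (harmonic, 1 M) above the reactant at its lowest located minimum at ωB97M-V/def2-TZVP//B3LYP-D3(BJ)/def2-SVP in the gas phase. With the low modes treated apart, the same standard state gives a 23.8 kcal/mol barrier in free energy (low modes after Grimme, 1 M) above the reactant at its lowest located minimum at ωB97M-V/def2-TZVP//B3LYP-D3(BJ)/def2-SVP in the gas phase.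

Next comes the level of theory. The barrier in electronic energy above the reactant at its lowest located minimum in the gas phase, always with the saddle point and the minima on both sides as optimised at B3LYP-D3(BJ)/def2-SVP, comes to 27.8 kcal/mol at B3LYP-D3(BJ)/def2-SVP, 24.5 kcal/mol at B3LYP-D3(BJ)/def2-TZVP, 28.6 kcal/mol at M06-2X/def2-TZVP, 32.3 kcal/mol at ωB97X-D/def2-SVP and 27.4 kcal/mol at ωB97M-V/def2-TZVP. Set against the geometry's own level, in electronic energy in the gas phase, the change from B3LYP-D3(BJ)/def2-SVP to B3LYP-D3(BJ)/def2-TZVP//B3LYP-D3(BJ)/def2-SVP lowers the barrier, counted from the reactant at its lowest located minimum, by 3.2 kcal/mol. In electronic energy in the gas phase, the change from B3LYP-D3(BJ)/def2-SVP to M06-2X/def2-TZVP//B3LYP-D3(BJ)/def2-SVP moves the barrier, counted from the reactant at its lowest located minimum, by 0.9 kcal/mol, which counts as about the same. In electronic energy in the gas phase, the change from B3LYP-D3(BJ)/def2-SVP to ωB97X-D/def2-SVP//B3LYP-D3(BJ)/def2-SVP raises the barrier, counted from the reactant at its lowest located minimum, by 4.6 kcal/mol.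

The step ends in the products. The path has a reaction energy in electronic energy between the minima at the two ends of the path at ωB97M-V/def2-TZVP//B3LYP-D3(BJ)/def2-SVP in the gas phase that comes to 11.5 kcal/mol. The geometry's own level has a reaction energy in electronic energy between the minima at the two ends of the path at B3LYP-D3(BJ)/def2-SVP in the gas phase that comes to 18.3 kcal/mol. The products, once apart, have a reaction energy in electronic energy between the separate, relaxed molecules of the two sides at ωB97M-V/def2-TZVP//B3LYP-D3(BJ)/def2-SVP in the gas phase that comes to 13.4 kcal/mol. The blind forecast of 7.0 kcal/mol for the reaction energy in electronic energy between the separate, relaxed molecules of the two sides at ωB97M-V/def2-TZVP//B3LYP-D3(BJ)/def2-SVP in the gas phase came out 6.4 kcal/mol too low.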